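One bond has to be made and two have to be broken in `c1co[c:9]([C:6](=[O:8])[N-:7][Br:4])c1>>c1co[c:9]([N:7]=[C:6]=[O:8])c1.[Br-:4]`: C9-N7 forms, and C9-C6 and N7-Br4 break. C6-N7 rises to a double bond. On the left, C9 belongs to a five-membered ring with one ring oxygen and carries C6. C6 bears O8 and N7, and N7 holds the formal negative charge and Br4. On the right, N7 stands on C9, C6 is doubly bonded to both N7 and O8, and Br4 is a free anion. C9 has changed its partner from C6 to N7, and the ring itself is drawn alike on both sides.

The step drawn here, read from left to right, is a Hofmann rearrangement of an N-haloamide anion to an isocyanate and a halide ion.

N7 gains C9 and loses Br4, and the path is followed here from the reactant end. The level is B3LYP-D3(BJ)/ma-def2-SVP (with p functions on hydrogen) in a conductor-like polarizable continuum model of water and the energies are given in electronic energy, unless something else is named; a barrier is counted from the minimum at the reactant end of the path; the geometries were optimised in that medium too. The bond orders are of Wiberg's kind, in the IAO basis.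

The atoms to watch are C9, N7 and Br4. In the calculation, at 25% of the stretch of the path in which the bonds change the electronic energy at B3LYP-D3(BJ)/ma-def2-SVP (with p functions on hydrogen) in a conductor-like polarizable continuum model of water is 10.7 kcal/mol above the minimum at the reactant end of the path, with C9-N7 at 2.13 Å (bond order 0.13), C9-C6 at 1.53 Å (0.87), N7-Br4 at 2.26 Å (0.71).

Where does the transition state lie on this path? The transition state lies at 41% of the stretch of the path in which the bonds change. Judged by how far the bond changes have come, the transition state is early.

How high does the path climb to reach it? The climb comes out as a barrier of 14.9 kcal/mol in electronic energy above the minimum at the reactant end of the path at B3LYP-D3(BJ)/ma-def2-SVP (with p functions on hydrogen) in a conductor-like polarizable continuum model of water. Beside it stands a barrier of 20.5 kcal/mol in electronic energy above the minimum at the reactant end of the path at ωB97M-V/def2-TZVP//B3LYP-D3(BJ)/ma-def2-SVP (with p functions on hydrogen) in a conductor-like polarizable continuum model of water.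

Which has come further at that point, N7-Br4 or C9-N7? At the transition state, N7-Br4 is further along than C9-N7. And how do N7-Br4 and C9-C6 compare there? At the transition state, C9-C6 is less advanced than N7-Br4.

Do the two breaking bonds, N7-Br4 and C9-C6, change together along the path, or one after the other? Along the path C9-C6 lags behind N7-Br4. In figures, N7-Br4 reaches half of its change at 36% of the stretch of the path in which the bonds change, and C9-C6 reaches half of its change at 63% of that stretch. The path runs in one stage.

The bonds to look at here are C9-N7, C9-C6 and N7-Br4. Next along the computed path, at 49% of the stretch of the path in which the bonds change the electronic energy at B3LYP-D3(BJ)/ma-def2-SVP (with p functions on hydrogen) in a conductor-like polarizable continuum model of water is 13.1 kcal/mol above the minimum at the reactant end of the path, with C9-N7 at 1.75 Å (bond order 0.55), C9-C6 at 1.56 Å (0.70), N7-Br4 at 2.62 Å (0.18). At 49% of that stretch the path is not yet at its end: the energy there lies 54.4 kcal/mol above the minimum at the product end of the path. The step as a whole carries a -41.3 kcal/mol reaction energy in electronic energy between the minima at the two ends of the path at B3LYP-D3(BJ)/ma-def2-SVP (with p functions on hydrogen) in a conductor-like polarizable continuum model of water.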